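I begin with the groups on the reacting atoms in the drawing: `C1CN(CCC1)[CH2:1][c:3]1ccc(-c2ccc(c(c2)Cl)F)o1.c1cc2C(=O)[N:8]([O:7])C(=O)c2cc1>>Clc1c(ccc(-c2cc[c:3]([CH:1]N3CCCCC3)o2)c1)F.c1cc2c(cc1)C([N:8]([OH:7])C2=O)=O`. C1 carries H1 and the piperidine nitrogen. C1 is also bonded to C3, a carbon of the furan ring. The furan carries an aryl ring with a fluorine and a chlorine. On the other partner, O7 sits on N8. N8 is bonded to two carbonyl carbons. I commit to the bond changes as drawn: H1-O7 forms and C1-H1 breaks.

Read left to right, the step is a hydrogen atom transfer to the phthalimide N-oxyl radical.

What would one expect from these structures? The forecaster reasoned that the carbon radical at C1 would be doubly stabilised. It thought the nitrogen lone pair would donate into the singly occupied orbital. It reasoned that the spin would also spread through the furan ring. The forecaster concluded that C1-H1 should be unusually weak. It reasoned that H1-O7 should be comparatively strong. The forecaster argued that charge transfer towards the electron-poor oxyl should lower the barrier further. It assumed that the partners would have to reorganise partly. It also assumed that the transfer geometry would carry an intrinsic cost. The forecaster reasoned that a step releasing energy should have an early transition state. It expected C1-H1 to be stretched only moderately from its normal length. It expected H1-O7 to remain considerably longer than its final length. It also expected H1 to stay somewhat closer to carbon than to oxygen.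

Now I go to the transition state. How long are the two bonds there? In the calculation, the saddle point shows an H1-O7 distance of 1.40 Å and C1-H1 at 1.23 Å at the transition state. The guess of 1.32 Å for H1-O7 proved 0.08 Å too short. The forecast of 1.25 Å for C1-H1 was 0.02 Å too long.

I need references for those two lengths. The breaking bond has C1-H1 at 1.10 Å in the path's first minimum. The forming bond has H1-O7 of length 0.98 Å at the path's end.

I also check the two bonds beside the reacting atoms. The bond C3-C1 shows C3-C1 measuring 1.49 Å at the start of the path, C3-C1 measuring 1.47 Å in the transition structure and C3-C1 measuring 1.39 Å at the path's product end. The bond N8-O7 shows N8-O7 of length 1.25 Å at the reactant end of the path, N8-O7 measuring 1.31 Å at the saddle point and N8-O7 measuring 1.36 Å at the product end.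

How large is the barrier? Here is my convention: the measure is gas-phase electronic energy, from the complex of the two partners. The origin of geometries and energies is OrbMol v2, a neural network potential. The potential mimics ωB97M-V with def2-TZVPD. A small network trained on related steps at the potential's target DFT level corrected the electronic energies. The climb comes out as a 12.1 kcal/mol barrier. The blind forecast of 7.0 kcal/mol for the barrier was 5.1 kcal/mol too low. Just one starting arrangement and conformer of the partners was followed.

One question remains: where does the step finish? The calculation puts it at an energy of reaction of -7.7 kcal/mol from one end of the path to the other, where the products stay together as one complex. Zero-point energy is missing from the electronic energies, while a hydrogen moves in this step. The saddle point lies below the separated partners.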